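In `CCC(=O)[C@H:5](C)[c:2]1[n:8][o:6][c:3](=O)[o:1]1>>CCC(=O)[C@H:5](C)[N:8]=[C:2]=[O:1].O=[C:3]=[O:6]` one bond has to be made and three broken: C5-N8 forms, while C5-C2, N8-O6 and C3-O1 break. The starting material is a five-membered ring of two carbons, two oxygens and one nitrogen, carrying a branched ketone side chain. C2 holds that chain and is joined to N8 and O1 in the ring; N8 is joined to O6, and O6 and O1 both sit on C3, which carries a carbonyl oxygen outside the ring. The chain is attached through C5, a carbon with one hydrogen, a methyl group and an ethyl ketone. The ketone carbonyl carbon is bound directly to C5. The ring comes apart into two molecules. One is carbon dioxide: C3 leaves with O6 and its carbonyl oxygen, and O6-C3 rises to a double bond. The other is an open-chain isocyanate, in which C5 is bound to N8 where it was bound to C2, N8 is double-bonded to C2, and C2-O1 rises to a double bond. The numbers of 49 reactions of our own computing, each, as drawn, a loss of carbon dioxide from a dioxazolone to an isocyanate (the Lossen type), stand together on a card (a summary in numbers, counted over reactions of one class) of this reaction's class; all of them start from 3-methyl-1,4,2-dioxazol-5-one, or a 1,4,2-dioxazol-5-one whose position 3 is bound to a saturated CH group or a saturated carbon without hydrogen. Measured from the minimum at the reactant end of the path, every barrier here is an electronic energy at ωB97M-V/def2-TZVP//B3LYP-D3(BJ)/def2-SVP in the gas phase. From 40.3 kcal/mol to 44.0 kcal/mol run the middle eight tenths of the card's barriers; the median of all is 41.8 kcal/mol. The card checks itself: one member is left out and estimated by the median of the rest, and so each in turn; the mean miss is 1.5 kcal/mol, and for 80% of the members the estimate comes within two kcal/mol. For this reaction the estimate, the median of the other members, is 41.8 kcal/mol. For this reaction the calculation gives a barrier of 40.9 kcal/mol. This reaction's barrier falls inside the span of eight of ten of the card's barriers. At 0.9 kcal/mol too high, the estimate's miss is smaller than the card's mean error of 1.5 kcal/mol. At the saddle point, for C5-N8 eight of ten of the card's reactions have 2.22 Å to 2.30 Å, the card estimates 2.25 Å, and the calculation gives 2.22 Å; for C5-C2 eight of ten of the card's reactions have 1.57 Å to 1.63 Å, the card estimates 1.59 Å, and the calculation gives 1.57 Å; for N8-O6 eight of ten of the card's reactions have 1.91 Å to 1.96 Å, the card estimates 1.94 Å, and the calculation gives 1.92 Å; for C3-O1 eight of ten of the card's reactions have 2.13 Å to 2.20 Å, the card estimates 2.17 Å, and the calculation gives 2.17 Å.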